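`CN(C)C(=O)[C:6]1=[CH:9][CH:3]=[CH:8][CH2:7][S:1](=O)(=O)[CH2:4]1`

The sulfonyl group, S1 with its two oxygens, sits in a seven-membered ring between two methylene carbons, C4 and C7. C4 is joined to C6, which carries the dimethylamide group and a ring double bond to C9. C7 is joined to C8, which carries the second ring double bond, to C3. C9 and C3 are bonded to each other, so C6, C9, C3 and C8 form one unbroken chain. The step as drawn is `CN(C)C(=O)[C:6]1=[CH:9][CH:3]=[CH:8][CH2:7][S:1](=O)(=O)[CH2:4]1>>CN(C)C(=O)[C:6](/[CH:9]=[CH:3]\[CH:8]=[CH2:7])=[CH2:4].O=[S:1]=O`. The step drawn here, read from left to right, is a cheletropic loss of sulfur dioxide from a 2,7-dihydrothiepine 1,1-dioxide to a hexa-1,3,5-triene whose middle double bond is cis along the chain.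

Which bonds does the drawing change? Two bonds break: C7-S1 and C4-S1. Sulfur departs with both its oxygens. Along the carbon chain, C7-C8, C3-C9 and C6-C4 each rise to a double bond, and C8-C3 and C9-C6 each drop to a single bond. The open chain keeps the dimethylamide group on C6, and C4 and C7 end up as methylene carbons.

Where do the structures of this path come from? The saddle point and the minima on both sides were optimised at B3LYP-D3(BJ)/def2-SVP, and every other level below is a single point on those geometries. Barriers are counted from the reactant at its lowest located minimum; unless something else is named they are given in electronic energy, in the gas phase, at B3LYP-D3(BJ)/def2-SVP.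

How high is the saddle point at the level of its own geometry? The optimised structures give a barrier of 19.6 kcal/mol in electronic energy above the reactant at its lowest located minimum at B3LYP-D3(BJ)/def2-SVP in the gas phase.

What do the other levels give on the same structures? One single point yields a barrier of 18.2 kcal/mol in electronic energy above the reactant at its lowest located minimum at B3LYP/def2-SVP//B3LYP-D3(BJ)/def2-SVP in the gas phase. Changing the basis set yields a barrier of 24.0 kcal/mol in electronic energy above the reactant at its lowest located minimum at B3LYP-D3(BJ)/def2-TZVP//B3LYP-D3(BJ)/def2-SVP in the gas phase. Changing the density functional on the original basis set yields a barrier of 28.2 kcal/mol in electronic energy above the reactant at its lowest located minimum at PBE0-D3(BJ)/def2-SVP//B3LYP-D3(BJ)/def2-SVP in the gas phase. Changing both yields a barrier of 34.7 kcal/mol in electronic energy above the reactant at its lowest located minimum at ωB97X-D/def2-TZVP//B3LYP-D3(BJ)/def2-SVP in the gas phase.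

How far apart do the two sides of the step lie, at the same five levels and in the same order? The series starts from a reaction energy in electronic energy between the separate, relaxed molecules of the two sides at B3LYP-D3(BJ)/def2-SVP in the gas phase that comes to 14.9 kcal/mol. Next comes a reaction energy in electronic energy between the separate, relaxed molecules of the two sides at B3LYP/def2-SVP//B3LYP-D3(BJ)/def2-SVP in the gas phase that comes to 6.7 kcal/mol. The changed basis set brings a reaction energy in electronic energy between the separate, relaxed molecules of the two sides at B3LYP-D3(BJ)/def2-TZVP//B3LYP-D3(BJ)/def2-SVP in the gas phase that comes to 16.2 kcal/mol. The changed density functional brings a reaction energy in electronic energy between the separate, relaxed molecules of the two sides at PBE0-D3(BJ)/def2-SVP//B3LYP-D3(BJ)/def2-SVP in the gas phase that comes to 25.9 kcal/mol. The change of both brings a reaction energy in electronic energy between the separate, relaxed molecules of the two sides at ωB97X-D/def2-TZVP//B3LYP-D3(BJ)/def2-SVP in the gas phase that comes to 19.8 kcal/mol.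

What separates each barrier from the one at the level of the geometry? Taking the levels in the same order, going from B3LYP-D3(BJ)/def2-SVP to B3LYP/def2-SVP//B3LYP-D3(BJ)/def2-SVP, in electronic energy in the gas phase, lowers the barrier, counted from the reactant at its lowest located minimum, by 1.4 kcal/mol. Next, going from B3LYP-D3(BJ)/def2-SVP to B3LYP-D3(BJ)/def2-TZVP//B3LYP-D3(BJ)/def2-SVP, in electronic energy in the gas phase, raises the barrier, counted from the reactant at its lowest located minimum, by 4.4 kcal/mol. Then, going from B3LYP-D3(BJ)/def2-SVP to PBE0-D3(BJ)/def2-SVP//B3LYP-D3(BJ)/def2-SVP, in electronic energy in the gas phase, raises the barrier, counted from the reactant at its lowest located minimum, by 8.6 kcal/mol. Finally, going from B3LYP-D3(BJ)/def2-SVP to ωB97X-D/def2-TZVP//B3LYP-D3(BJ)/def2-SVP, in electronic energy in the gas phase, raises the barrier, counted from the reactant at its lowest located minimum, by 15.1 kcal/mol.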